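A: For `CO[C:4]1=[CH:6][CH:7]=[CH:1]C1.COC(=O)C[CH:8]=[O:2]>>COC(=O)C[C@@H:8]1[C@@:4]2(OC)C[C@H:1]([CH:7]=[CH:6]2)[O:2]1`, how high is the barrier, and how far does that number differ from one level of theory to another?

B: Start with the bonds, and read them off the drawing. Two bonds form: C4-C8 and C1-O2. None of the drawn bonds is lost outright, but several change. C8-O2 drops to a single bond, C4-C6 drops to a single bond, and so does C7-C1, while C6-C7 rises to a double bond.

Now look at where the atoms sit. C4 carries the methoxy group. C1 and C4 are the two ends of the diene unit in the five-membered ring, and the methylene carbon of that ring links them. C8 is the aldehyde carbon, and its other neighbour is a methylene that leads to the ester group. In the product, C8 and O2 bridge C4 and C1.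

As drawn, from left to right, this step is a hetero-Diels-Alder reaction of a diene with a heterodienophile.

The saddle point and the minima on both sides were optimised at B3LYP-D3(BJ)/def2-SVP, and every other level here is a single point on those geometries. At the saddle point the reacting atoms form a ring of six atoms, and its shape is endo. Two questions stand open. How high is the barrier at the geometry's own level? And what do B3LYP-D3(BJ)/def2-TZVP and PBE0-D3(BJ)/def2-TZVP give for the same saddle point?

Here the level is B3LYP-D3(BJ)/def2-SVP in the gas phase, energies are told in electronic energy and a barrier is measured from the separated molecules, save where something else is named. For the geometry's own level, the calculation arrives at a barrier of 16.4 kcal/mol above the separated molecules, in electronic energy at B3LYP-D3(BJ)/def2-SVP in the gas phase. With the next basis set, on the same geometries, the result is a barrier of 21.9 kcal/mol above the separated molecules, in electronic energy at B3LYP-D3(BJ)/def2-TZVP//B3LYP-D3(BJ)/def2-SVP in the gas phase. Then, at the last of the three levels, again on the same geometries, there stands a barrier of 18.2 kcal/mol above the separated molecules, in electronic energy at PBE0-D3(BJ)/def2-TZVP//B3LYP-D3(BJ)/def2-SVP in the gas phase.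

A: And the two sides of the reaction, product against reactants?

B: Taking the levels in the same order, the two sides stand at a reaction energy of -8.7 kcal/mol between the separate, relaxed molecules of the two sides, in electronic energy at B3LYP-D3(BJ)/def2-SVP in the gas phase. Next comes a reaction energy of -1.5 kcal/mol between the separate, relaxed molecules of the two sides, in electronic energy at B3LYP-D3(BJ)/def2-TZVP//B3LYP-D3(BJ)/def2-SVP in the gas phase. The third entry is a reaction energy of -10.7 kcal/mol between the separate, relaxed molecules of the two sides, in electronic energy at PBE0-D3(BJ)/def2-TZVP//B3LYP-D3(BJ)/def2-SVP in the gas phase.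

A: And each barrier, placed beside the one at the geometry's own level?

B: Again in the same order of levels, set against B3LYP-D3(BJ)/def2-SVP, B3LYP-D3(BJ)/def2-TZVP//B3LYP-D3(BJ)/def2-SVP raises the barrier, counted from the separated molecules, by 5.5 kcal/mol; both barriers are in electronic energy in the gas phase. Set against B3LYP-D3(BJ)/def2-SVP, PBE0-D3(BJ)/def2-TZVP//B3LYP-D3(BJ)/def2-SVP raises the barrier, counted from the separated molecules, by 1.8 kcal/mol; both barriers are in electronic energy in the gas phase.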